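`C[CH:2]=[N+:3]=[N-:1].COc1cccc(C[C:8]#[CH:6])c1`

Bonds to make: C2-C8 and N1-C6, in `C[CH:2]=[N+:3]=[N-:1].COc1cccc(C[C:8]#[CH:6])c1>>COc1cccc(C[C:8]2=[CH:6][N:1]=[N:3][C@@H:2]2C)c1`. Nothing is drawn as broken, but C2-N3 drops to a single bond and C8-C6 goes from a triple bond to a double bond. C2 is the diazo carbon with the methyl group on it, and N1 is the terminal nitrogen, with N3 between them. C6 is the end carbon of the alkyne. C8 is the inner one, carrying the methylene that links to the benzene ring with its methoxy group. So C2 joins the inner alkyne carbon, N1 joins the end carbon, and the product has a five-membered ring of C2, N3, N1, C6 and C8. C2 ends up as a ring carbon with the methyl group and a hydrogen on it.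

The step drawn here, read from left to right, is a 1,3-dipolar cycloaddition of a diazo compound to an alkyne.

At the saddle point the reacting atoms form a ring of five atoms, and that structure, like the minima on both sides, was optimised at B3LYP-D3(BJ)/def2-SVP in the gas phase. Every other level here is a single point on those geometries. How high is the barrier at each level? What is the reaction energy? And what is the shift against the geometry's own level each time?

What follows is electronic energy at B3LYP-D3(BJ)/def2-SVP in the gas phase, with each barrier counted from the separated molecules, wherever nothing else is named. In the calculation the step has a barrier that comes to 10.2 kcal/mol in electronic energy above the separated molecules at B3LYP-D3(BJ)/def2-SVP in the gas phase. The same structures give a reaction energy that comes to -57.5 kcal/mol in electronic energy between the separate, relaxed molecules of the two sides at B3LYP-D3(BJ)/def2-SVP in the gas phase.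

Basis sets come next, with the functional of the geometry's own level kept. One single point yields a barrier that comes to 8.4 kcal/mol in electronic energy above the separated molecules at B3LYP-D3(BJ)/6-31G(d)//B3LYP-D3(BJ)/def2-SVP in the gas phase. It also yields a reaction energy that comes to -61.8 kcal/mol in electronic energy between the separate, relaxed molecules of the two sides at B3LYP-D3(BJ)/6-31G(d)//B3LYP-D3(BJ)/def2-SVP in the gas phase. In electronic energy in the gas phase, the change from B3LYP-D3(BJ)/def2-SVP to B3LYP-D3(BJ)/6-31G(d)//B3LYP-D3(BJ)/def2-SVP lowers the barrier, counted from the separated molecules, by 1.8 kcal/mol. Another basis set brings a barrier that comes to 12.5 kcal/mol in electronic energy above the separated molecules at B3LYP-D3(BJ)/def2-TZVP//B3LYP-D3(BJ)/def2-SVP in the gas phase. Alongside it stands a reaction energy that comes to -52.5 kcal/mol in electronic energy between the separate, relaxed molecules of the two sides at B3LYP-D3(BJ)/def2-TZVP//B3LYP-D3(BJ)/def2-SVP in the gas phase. In electronic energy in the gas phase, the change from B3LYP-D3(BJ)/def2-SVP to B3LYP-D3(BJ)/def2-TZVP//B3LYP-D3(BJ)/def2-SVP raises the barrier, counted from the separated molecules, by 2.3 kcal/mol.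

Now a different functional on those geometries, one basis set after the other. With the basis set of the geometry's own level, the calculation has a barrier that comes to 9.6 kcal/mol in electronic energy above the separated molecules at PBE0-D3(BJ)/def2-SVP//B3LYP-D3(BJ)/def2-SVP in the gas phase. That single point also gives a reaction energy that comes to -66.0 kcal/mol in electronic energy between the separate, relaxed molecules of the two sides at PBE0-D3(BJ)/def2-SVP//B3LYP-D3(BJ)/def2-SVP in the gas phase. In electronic energy in the gas phase, the change from B3LYP-D3(BJ)/def2-SVP to PBE0-D3(BJ)/def2-SVP//B3LYP-D3(BJ)/def2-SVP moves the barrier, counted from the separated molecules, by 0.6 kcal/mol: the two values count as about the same. The other basis set brings a barrier that comes to 11.4 kcal/mol in electronic energy above the separated molecules at PBE0-D3(BJ)/def2-TZVP//B3LYP-D3(BJ)/def2-SVP in the gas phase. Beside it comes a reaction energy that comes to -62.6 kcal/mol in electronic energy between the separate, relaxed molecules of the two sides at PBE0-D3(BJ)/def2-TZVP//B3LYP-D3(BJ)/def2-SVP in the gas phase. In electronic energy in the gas phase, the change from B3LYP-D3(BJ)/def2-SVP to PBE0-D3(BJ)/def2-TZVP//B3LYP-D3(BJ)/def2-SVP raises the barrier, counted from the separated molecules, by 1.2 kcal/mol.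

The remaining functional comes at one basis set. Its single point has a barrier that comes to 13.0 kcal/mol in electronic energy above the separated molecules at ωB97X-D/def2-SVP//B3LYP-D3(BJ)/def2-SVP in the gas phase. Next to that stands a reaction energy that comes to -63.5 kcal/mol in electronic energy between the separate, relaxed molecules of the two sides at ωB97X-D/def2-SVP//B3LYP-D3(BJ)/def2-SVP in the gas phase. In electronic energy in the gas phase, the change from B3LYP-D3(BJ)/def2-SVP to ωB97X-D/def2-SVP//B3LYP-D3(BJ)/def2-SVP raises the barrier, counted from the separated molecules, by 2.8 kcal/mol.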